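`COC(=O)[C:7]1=[CH:9][C@H:2]2C[C@@](C)(C(F)(F)F)[C@@H:4]1[O:8][C:6]2=O>>COC(=O)[C:7]1=[CH:4][C@](C)(C(F)(F)F)C[CH:2]=[CH:9]1.O=[C:6]=[O:8]`

`COC(=O)[C:7]1=[CH:9][C@H:2]2C[C@@](C)(SC)[C@@H:4]1[O:8][C:6]2=O>>COC(=O)[C:7]1=[CH:4][C@](C)(SC)C[CH:2]=[CH:9]1.O=[C:6]=[O:8]`

Read from left to right, both reactions drawn here are of one class: each is a retro-Diels-Alder loss of carbon dioxide from the bicyclic adduct of a 2-pyrone and an alkene.

The single change between the two structures is one substituent on one ring carbon: the trifluoromethyl member carries a trifluoromethyl group there, and the methylthio member carries a methylthio group, bonded through sulfur. Everything else in the two drawings is the same. Each starting molecule is a bridged bicycle: a six-membered carbon ring with one double bond, spanned by a lactone bridge of one oxygen and one carbonyl carbon. That bridge joins the bridgehead carbons C2 and C4, with O8 on C4 and the carbonyl carbon C6 on C2. On one side between the bridgeheads lies the double bond C7-C9, with a methyl ester group on C7. On the other side, a methylene carbon stands on C2, and on C4 stands the quaternary carbon that carries a methyl group and the varied group. In both reactions, C2-C6 and C4-O8 break. C2-C9 rises to a double bond, C7-C4 rises to a double bond, C9-C7 drops to a single bond, and O8-C6 rises to a double bond. The varied group stands next to C4, an atom that loses a bond, on a carbon that keeps all four of its own bonds. The products are carbon dioxide, built from C6, O8 and the carbonyl oxygen, and a six-membered carbon ring with two double bonds that still bears the ester, the methyl group and the varied group.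

Every barrier below is an electronic energy at B3LYP-D3(BJ)/def2-SVP; a barrier means, for both members, the height above the reactant at its lowest located minimum; at 1.0 kcal/mol or less a gap counts as too close to call; one set of geometries, from the gas phase, serves both media.

For the trifluoromethyl member the barrier in the gas phase is 33.2 kcal/mol, for the methylthio member it is 31.0 kcal/mol; the methylthio member's is the lower by 2.2 kcal/mol.

The barriers in a conductor-like polarizable continuum model of toluene are 33.1 kcal/mol for the trifluoromethyl member and 29.7 kcal/mol for the methylthio member; the methylthio member's is the lower by 3.4 kcal/mol.

With the change of medium the trifluoromethyl member's barrier moves by -0.1 kcal/mol and the methylthio member's by -1.3 kcal/mol; with its sign, as the methylthio member's barrier less the trifluoromethyl member's, the gap reads -2.2 kcal/mol and then -3.4 kcal/mol: a move of 1.2 kcal/mol.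

Over 115 counted pairs, made of 117 reactions of this class, the same change of medium moves a barrier by 1.0 kcal/mol in the median and a pair's gap by 0.2 kcal/mol, sizes without sign; eight of ten gaps move by 0.3 kcal/mol or less; where the gap is called in the gas phase, in 26 pairs, the order holds in the conductor-like model of toluene in 25, turns in none and is too close to call in 1; this pair is among those counted.

Turning to a further pair of the class, carry the gap over from the gas phase to the conductor-like model of toluene unchanged and allow 0.3 kcal/mol, which covers eight cases of ten; a barrier by itself moves by 1.0 kcal/mol in the median, at least twice as far as a gap (0.2 kcal/mol); what is counted is what the change of medium does to a pair's gap, not the error of the continuum model.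

This pair's own move of the gap, 1.2 kcal/mol, lies beyond the 0.3 kcal/mol that covers eight cases of ten; the pair's order holds: the methylthio member has the lower barrier in the gas phase and in the conductor-like model of toluene.

How often such an estimate holds was counted on some computed cases of the class; for further cases it may hold less often.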